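Notes to self on the methane loss from the methyl dioxolane. The forecaster could see the drawn structures, the list of bonds that change, the method and the medium. It could see nothing of the calculation itself: no energy, no distance, no bond order.

What the drawing shows. The reactant is `[CH3:6][C@H:5]1COC[O:1]1`, a five-membered ring with two oxygens. C5 is a ring carbon that carries the hydrogen H5 and the methyl carbon C6, and its ring neighbour on one side is O1. The products are `[C-]1=[O+]COC1` and methane, `C`. The whole step with labels is `C1OC[C@H:5]([CH3:6])[O:1]1>>C1OC[C-:5]=[O+:1]1.[CH4:6]`. To get there, C5-H5 breaks, C6-C5 breaks and C6-H5 forms. C5, C6 and H5 are the three reacting atoms, so the transition state holds a ring of three atoms. In the product C5 is drawn with a negative formal charge and O1 with a positive one, with a double bond between them.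

Now the forecast. The forecaster pictured H5 crossing over the breaking carbon-carbon bond in a tight triangle. It reasoned that the bond from C5 to hydrogen would have to be given up to a great extent before anything could be paid back. It also expected the carbon-carbon bond to be stretched considerably by that point. The forecaster thought that the payback would come from the new bond to hydrogen and from donation by the ring oxygen into C5. The barrier should therefore lie in the range of the strength of a carbon-carbon bond. The forecaster judged the product to be a high-energy species, so it expected a transition state that looks like the products. The carbon-carbon separation was expected to lie beyond a normal single bond. The new bond from C6 to H5 should already be fairly short while still above its final length.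

Then the calculation. On the course of the path, the path runs in one stage. The geometry of the saddle point comes out with C6-H5 at 1.47 Å and C5-H5 at 1.19 Å and C6-C5 at 2.25 Å at the transition state. For reference, the calculation gives C6-C5 at 1.52 Å at the reactant end of the path and C5-H5 at 1.10 Å. Methane ends with C6-H5 at 1.10 Å at the product end of the path. The saddle point carries a single imaginary frequency of 1166i cm-1, and of the stretching of the three forming and breaking bonds in the imaginary mode, C6-H5 makes up 83%.

A convention before the electronic side: bond orders are Wiberg bond orders in the IAO basis and charges are IAO charges. The calculation gives a bond order of 0.28 for C6-H5 at the transition state, a bond order of 0.66 for C5-H5 and a bond order of 0.58 for C6-C5. By both length and bond order, less of C5-H5 has been given up at this point than the forecaster expected. The link from C5 to the ring oxygen shows a bond order of 1.18 for C5-O1. As an overall measure of progress, the three forming and breaking bonds have made 34% of their change in bond order on average. The calculation also gives a synchronicity of 0.87 at the transition state. On the methyl carbon it finds a charge of -0.39 e on C6 at the reactant end of the path and then a charge of -0.51 e on C6 at the transition state.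

Now the energies, and how they are counted: barriers are counted from the minimum at the reactant end of the path; unless something else is named they are given in electronic energy, in the gas phase, at B3LYP-D3(BJ)/def2-SVP. The calculation gives a barrier of 81.9 kcal/mol in electronic energy above the minimum at the reactant end of the path at B3LYP-D3(BJ)/def2-SVP in the gas phase. From end to end it gives a reaction energy of 57.5 kcal/mol in electronic energy between the minima at the two ends of the path at B3LYP-D3(BJ)/def2-SVP in the gas phase.

The verdicts, one guess at a time. On the height of the climb, the blind forecast of 85.0 kcal/mol for the barrier in electronic energy above the minimum at the reactant end of the path at B3LYP-D3(BJ)/def2-SVP in the gas phase came out 3.1 kcal/mol too high. On the new bond to hydrogen, the blind forecast of 1.40 Å for C6-H5 at the transition state came out 0.07 Å too short, which counts as a hit. On the carbon-carbon separation, the forecast of 2.15 Å for C6-C5 came out 0.10 Å too short, which counts as a hit. On where the saddle point sits along the path, the blind forecast that the transition state would be late does not hold: this is an early transition state.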